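Start with the groups on the labelled atoms in this reaction as drawn: `CC(=O)[N-:5][N+:4](C)=[CH2:2].C[C:8]#[C:6]Br>>CC(=O)[N:5]1[N:4](C)[CH2:2][C:8](C)=[C:6]1Br`. As drawn, from left to right, this step is a 1,3-dipolar cycloaddition of an azomethine imine to an alkyne.

What do you see on the molecule on the left, `[CH2:2]=[N+:4](C)[N-:5]C(C)=O`? A chain of three atoms: C2, N4 and N5. C2 is a methylene end, with two hydrogens and a double bond to N4. N4 carries a methyl group and the formal positive charge. N5, its neighbour, carries the formal negative charge and an acetyl group, so the carbonyl carbon of that group stands directly on N5.

And the other molecule, `C[C:8]#[C:6]Br`? It has a carbon-carbon triple bond, C8-C6, with one substituent at each end. C8 bears a methyl group and C6 bears a bromine atom. Neither alkyne carbon has a hydrogen.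

Which atoms meet? Read the labels across the arrow. C2, the methylene end, binds C8, the carbon with the methyl group, so C2-C8 is a new bond. N5 binds C6, the carbon with the bromine atom, so N5-C6 is a new bond. That makes two bonds that form, and none that breaks.

What becomes of the multiple bonds already there? C2-N4 drops to a single bond. C8-C6, a triple bond in the alkyne, stands as a double bond in the product. The formal charges on N4 and N5 are gone.

What is new in the product, `CC(=O)N1C(Br)=C(C)CN1C`? A five-membered ring that holds both nitrogens, and in it a carbon-carbon double bond with the bromine atom at one end and a methyl group at the other.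

Barriers from the separated molecules, in electronic energy, in the gas phase, on geometries optimised at B3LYP-D3(BJ)/def2-SVP. This step's barrier is 8.6 kcal/mol at B3LYP-D3(BJ)/def2-SVP and 11.4 kcal/mol at B3LYP-D3(BJ)/def2-TZVP: it moves by +2.8 kcal/mol. The class's own record, 53 steps computed alike: a median move of +3.3 kcal/mol, eight of ten from +2.9 kcal/mol to +4.3 kcal/mol: this step lies under the lower end of that span. For a next step of this class computed alike: add the class's median to the barrier at B3LYP-D3(BJ)/def2-SVP and allow for 1.0 kcal/mol: so near the sum came to the barrier at B3LYP-D3(BJ)/def2-TZVP in eight of ten or more of these steps. For this step too the sum came within the allowance: 11.9 kcal/mol, 0.5 kcal/mol from its barrier at B3LYP-D3(BJ)/def2-TZVP.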